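Note to self, start with the drawing: `C[N:7]=[N+:6]=[N-:8].Fc1c(F)c(F)c(C[C:4]#[CH:2])c(F)c1F>>C[n:7]1[n:6][n:8][cH:2][c:4]1Cc1c(F)c(F)c(F)c(F)c1F`. The azide `C[N:7]=[N+:6]=[N-:8]` carries a methyl group on N7, and N8 is its bare end. In the alkyne `[CH:2]#[C:4]Cc1c(F)c(F)c(F)c(F)c1F`, C2 carries a hydrogen and C4 carries a methylene, and that methylene carries the pentafluorophenyl ring. The other member keeps the same azide and uses `[CH:2]#[C:4]Cc1cccc(F)c1`, with a 3-fluorophenyl ring on the same methylene. So the change sits further off: the methylene is next to C4, and no atom of the aryl ring gains a bond. N7-C4 and N8-C2 form, so a product ring of five atoms closes.

The forecaster reasoned that the methylene would insulate the alkyne from the aryl ring. It reasoned that the pentafluorophenyl ring would pull a little density out of the alkyne and make the triple bond more receptive. It also expected that ring to stabilize the complex from which the barrier is counted, and that this would erode the gain. The forecaster concluded that the two barriers would come out about the same, with a small gap.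

Energies are given in electronic energy at ωB97M-V/def2-TZVP//B3LYP-D3(BJ)/def2-SVP in the gas phase and a barrier is counted from the complex of the two partners, unless something else is named. The blind forecast that the two barriers would come out about the same does not hold: the barrier in electronic energy above the complex of the two partners at ωB97M-V/def2-TZVP//B3LYP-D3(BJ)/def2-SVP in the gas phase for the pentafluorophenyl member, 25.2 kcal/mol, is higher than that for the 3-fluorophenyl member, 23.8 kcal/mol. As for the size of the gap, the blind forecast of 0.5 kcal/mol for the gap between the two barriers in electronic energy above the complex of the two partners at ωB97M-V/def2-TZVP//B3LYP-D3(BJ)/def2-SVP in the gas phase came out 0.9 kcal/mol too small. The barrier in electronic energy above the complex of the two partners at ωB97M-V/def2-TZVP//B3LYP-D3(BJ)/def2-SVP in the gas phase of the 3-fluorophenyl member lies 1.4 kcal/mol below that of the pentafluorophenyl member.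

Now the saddle points. The aryl ring hangs on the methylene at C4. The bond to look at is N7-C4, then N8-C2. N7-C4 at the transition state of the pentafluorophenyl member, 2.25 Å, is longer than N8-C2, 2.09 Å, and N7-C4 at the transition state of the 3-fluorophenyl member, 2.23 Å, is longer than N8-C2, 2.12 Å.

Next question: how far have the bonds come? The bond orders are of Wiberg's kind, in the IAO basis, at B3LYP-D3(BJ)/def2-SVP. N8-C2 and N7-C4 are about equally far along at the transition state of the 3-fluorophenyl member. Along the path, the transition state is early in both members. Setting the two saddle points side by side, the two members are about the same in the N7-C4 distance, the N8-C2 distance, the mean share of their change in bond order that the two forming bonds have made and the synchronicity, all at the transition state.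

Now the end of the step: the reaction energy in electronic energy between the minima at the two ends of the path at ωB97M-V/def2-TZVP//B3LYP-D3(BJ)/def2-SVP in the gas phase for the pentafluorophenyl member, -70.4 kcal/mol, and that for the 3-fluorophenyl member, -70.9 kcal/mol, are about the same.

One more pair of barriers to keep in these notes. The pentafluorophenyl member also has a barrier of 20.6 kcal/mol in electronic energy above the complex of the two partners at B3LYP-D3(BJ)/def2-SVP in the gas phase for the pentafluorophenyl member. The 3-fluorophenyl member comes to a barrier of 19.1 kcal/mol in electronic energy above the complex of the two partners at B3LYP-D3(BJ)/def2-SVP in the gas phase for the 3-fluorophenyl member.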